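On the board we have `C[C:3]#[N+:6][CH2-:8]`: a methyl group stands on C3, N6 carries the formal positive charge, and C8 is a methylene end with the formal negative charge. Beside it we draw `c1cncc([C:2]#[CH:4])c1`: a pyridine ring stands on C2, and C4 is the terminal alkyne carbon with its hydrogen. We write the whole step as `C[C:3]#[N+:6][CH2-:8].c1cncc([C:2]#[CH:4])c1>>C[C:3]1=[N:6][CH2:8][C:2](c2cccnc2)=[CH:4]1`. As drawn, from left to right, this step is a 1,3-dipolar cycloaddition of a nitrile ylide to an alkyne. Two bonds form: C3-C4 and C8-C2. The product `C[C:3]1=[N:6][CH2:8][C:2](c2cccnc2)=[CH:4]1` has a five-membered ring. In it C3 and N6 share a double bond, and so do C2 and C4.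

How high should this climb be? The forecaster pictured the ylide as very electron-rich, with a high-lying filled orbital on C8. That orbital should meet the empty orbital of the alkyne. The forecaster reasoned that the pyridine ring would lower that empty orbital and speed the addition. It judged that C8 bonding to C2 would be the less favoured orientation. Orbital coefficients should be larger on C4. That should add somewhat to the barrier, yet the forecaster thought the addition intrinsically fast.

On the overall energy, the forecaster assumed a high-energy, charge-separated ylide. Two weak pi bonds should become two sigma bonds. The imine and the conjugated double bond should add stabilisation, and the five-membered ring should cost little. The forecaster concluded that the reaction energy would be strongly negative.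

Now we fix how we count. The level is ωB97M-V/def2-TZVP//B3LYP-D3(BJ)/def2-SVP in the gas phase, the energies are given in electronic energy and a barrier is counted from the separated molecules, unless something else is named. The calculation gives a 7.4 kcal/mol barrier in electronic energy above the separated molecules at ωB97M-V/def2-TZVP//B3LYP-D3(BJ)/def2-SVP in the gas phase. The blind forecast of 11.0 kcal/mol for the barrier in electronic energy above the separated molecules at ωB97M-V/def2-TZVP//B3LYP-D3(BJ)/def2-SVP in the gas phase lies 3.6 kcal/mol over the calculated value.

Next we hold the geometries fixed and change the functional. With the saddle point and the minima on both sides kept as optimised at B3LYP-D3(BJ)/def2-SVP, the barrier in electronic energy above the separated molecules in the gas phase comes to 3.7 kcal/mol at B3LYP-D3(BJ)/def2-SVP, 5.0 kcal/mol at M06-2X/6-31G(d), 2.4 kcal/mol at PBE0-D3(BJ)/def2-SVP, 3.9 kcal/mol at PBE0-D3(BJ)/def2-TZVP and 7.4 kcal/mol at ωB97M-V/def2-TZVP. Set against the level of those geometries, going from B3LYP-D3(BJ)/def2-SVP to M06-2X/6-31G(d)//B3LYP-D3(BJ)/def2-SVP, in electronic energy in the gas phase, raises the barrier, counted from the separated molecules, by 1.3 kcal/mol. In the same comparison, going from B3LYP-D3(BJ)/def2-SVP to PBE0-D3(BJ)/def2-SVP//B3LYP-D3(BJ)/def2-SVP, in electronic energy in the gas phase, lowers the barrier, counted from the separated molecules, by 1.3 kcal/mol. Likewise, going from B3LYP-D3(BJ)/def2-SVP to PBE0-D3(BJ)/def2-TZVP//B3LYP-D3(BJ)/def2-SVP, in electronic energy in the gas phase, moves the barrier, counted from the separated molecules, by 0.2 kcal/mol: the two values count as about the same.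

Last we surround the molecules with a continuum. Going from the gas phase to a conductor-like polarizable continuum model of acetonitrile at B3LYP-D3(BJ)/def2-SVP, in electronic energy, moves the barrier, counted from the separated molecules, by 0.8 kcal/mol: the two values count as about the same. With the second model of that solvent, going from the gas phase to the SMD (solvation model based on density) continuum model of acetonitrile at B3LYP-D3(BJ)/def2-SVP, in electronic energy, moves the barrier, counted from the separated molecules, by 1.0 kcal/mol: the two values count as about the same. Changing the solvent, going from the gas phase to a conductor-like polarizable continuum model of toluene at B3LYP-D3(BJ)/def2-SVP, in electronic energy, moves the barrier, counted from the separated molecules, by 0.5 kcal/mol: the two values count as about the same. Its second model completes the set: going from the gas phase to the SMD (solvation model based on density) continuum model of toluene at B3LYP-D3(BJ)/def2-SVP, in electronic energy, moves the barrier, counted from the separated molecules, by 0.9 kcal/mol: the two values count as about the same.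

Where does the step lead? We find a reaction energy that comes to -93.6 kcal/mol in electronic energy between the minima at the two ends of the path at ωB97M-V/def2-TZVP//B3LYP-D3(BJ)/def2-SVP in the gas phase. We get a reaction energy that comes to -89.5 kcal/mol in electronic energy between the minima at the two ends of the path at B3LYP-D3(BJ)/def2-SVP in the gas phase. We reach a reaction energy that comes to -97.6 kcal/mol in electronic energy between the separate, relaxed molecules of the two sides at ωB97M-V/def2-TZVP//B3LYP-D3(BJ)/def2-SVP in the gas phase. The blind forecast of -68.0 kcal/mol for the reaction energy in electronic energy between the separate, relaxed molecules of the two sides at ωB97M-V/def2-TZVP//B3LYP-D3(BJ)/def2-SVP in the gas phase lies 29.6 kcal/mol over the calculated value.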